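The forecaster in this case could see the structures, the bonds that change, the level and the medium, and it could see no number of the calculation. The step as drawn is `CCCc1ccccc1-[n:8]1[n:5][n:2][c:6](C)[n:4]1>>CCCc1ccccc1[N-:8][N+:4]#[C:6]C.[N:5]#[N:2]`. The reactant holds a five-membered ring with four nitrogen atoms and one carbon atom. An aryl ring with a propyl chain at its ortho position stands on N8, and a methyl group stands on C6. Going round the ring, N8 is bonded to N5, N5 to N2, N2 to C6, C6 to N4 and N4 back to N8. As drawn, from left to right, this step is a loss of dinitrogen from a 2-substituted tetrazole to a nitrile imine. C6-N2 and N8-N5 break. N5 and N2 leave as dinitrogen. N8 ends with the formal negative charge and N4 with the formal positive charge.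

The forecaster reasoned that the barrier would rest on a stabilised ring giving way to a dipole of high energy. It thought that the aryl group and the methyl group would ease this only modestly, and it judged the propyl chain a spectator. The forecaster concluded with one figure for the barrier. It reasoned that an endothermic step out of such a ring should give a late transition state. Both breaking bonds should stretch well beyond their ring values. The forecaster reasoned that C6-N2 should be the more polarised of the two and mistook it for the weaker, though an N-N bond is normally weaker than a comparable C-N bond, and it expected C6-N2 to stand a little longer than N8-N5 at the saddle. The forecaster concluded with a figure for each length.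

Energies are given in electronic energy at ωB97M-V/def2-TZVP//B3LYP-D3(BJ)/def2-SVP in the gas phase and a barrier is counted from the reactant at its lowest located minimum, unless something else is named. For the step as a whole, the calculation finds a reaction energy of 21.3 kcal/mol in electronic energy between the separate, relaxed molecules of the two sides at ωB97M-V/def2-TZVP//B3LYP-D3(BJ)/def2-SVP in the gas phase. The climb to the saddle point comes to a barrier of 45.4 kcal/mol in electronic energy above the reactant at its lowest located minimum at ωB97M-V/def2-TZVP//B3LYP-D3(BJ)/def2-SVP in the gas phase. The blind forecast of 40.0 kcal/mol for the barrier in electronic energy above the reactant at its lowest located minimum at ωB97M-V/def2-TZVP//B3LYP-D3(BJ)/def2-SVP in the gas phase came out 5.4 kcal/mol too low.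

The saddle point carries a single imaginary frequency of 441i cm-1. The ring opens with a C6-N2 distance of 1.36 Å at the reactant end of the path, and the optimised saddle has a C6-N2 distance of 1.77 Å at the transition state. The forecast of 2.05 Å for C6-N2 came out 0.28 Å too long. The second breaking bond begins with an N8-N5 distance of 1.33 Å at the reactant end of the path and reaches an N8-N5 distance of 2.21 Å at the transition state. The forecast of 1.95 Å for N8-N5 came out 0.26 Å too short.

Charges are IAO charges and bond orders are Wiberg bond orders in the IAO basis, at B3LYP-D3(BJ)/def2-SVP. The atoms of the departing dinitrogen carry a charge of -0.10 e on N5 at the reactant end of the path and a charge of -0.22 e on N2. At the saddle they carry a charge of -0.05 e on N5 at the transition state and a charge of -0.05 e on N2. The bonds that stay have a C6-N4 bond order of 1.89 and an N5-N2 bond order of 2.51. Of the stretching of the two breaking bonds in the imaginary mode, C6-N2 makes up 89%. The path runs in one stage, and along the path N8-N5 changes before C6-N2. The two breaking bonds show a synchronicity of 0.87 at the transition state.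

How far have they come? The saddle point has a C6-N2 bond order of 0.55 at the transition state and an N8-N5 bond order of 0.30. C6-N2 has made 59% of its change in bond order, and N8-N5 has made 77% of its change in bond order. The two breaking bonds have made 68% of their change in bond order on average. The blind forecast that the transition state would be late holds: the transition state is late.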